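The question is how high the barrier of `C[Si:6](C)(C)[CH2:2][C:7](c1ccoc1)=[O:4]>>C[Si:6](C)(C)[O:4][C:7](c1ccoc1)=[CH2:2]` lies, and what that number depends on.

In the reactant, Si6 carries three methyl groups and sits on the methylene carbon C2. C2 is joined to the carbonyl carbon C7, and C7 also bears a furan ring and the oxygen O4. In the product, Si6 sits on O4, and C2 is a methylene end attached to C7. Reading the two structures, Si6-O4 forms, Si6-C2 breaks, C2-C7 rises to a double bond and C7-O4 drops to a single bond.

The step drawn here, read from left to right, is a 1,3-shift of a silyl group from carbon to oxygen.

From the structures one would expect a cyclic transition state with pentacoordinate silicon bound to both C2 and O4. The forecaster reasoned that breaking the silicon-carbon bond with the silicon-oxygen bond only partly made would cost a good deal of energy, and that silicon's ease with expanded coordination should return part of that cost. The furan ring was thought to do little to the barrier. For the overall energy change, the forecaster argued that a silicon-oxygen bond in place of a silicon-carbon bond would outweigh the loss of the carbonyl in favour of a weaker carbon-carbon double bond. The forecaster expected conjugation of the new double bond with the furan ring to push the product a little further down.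

For the numbers that follow, energies are given in electronic energy at ωB97M-V/def2-TZVP//B3LYP-D3(BJ)/def2-SVP in the gas phase, unless something else is named, and a barrier is counted from the reactant at its lowest located minimum. The calculation gives a 30.1 kcal/mol barrier in electronic energy above the reactant at its lowest located minimum at ωB97M-V/def2-TZVP//B3LYP-D3(BJ)/def2-SVP in the gas phase. The blind forecast of 31.0 kcal/mol for the barrier in electronic energy above the reactant at its lowest located minimum at ωB97M-V/def2-TZVP//B3LYP-D3(BJ)/def2-SVP in the gas phase came out 0.9 kcal/mol too high, which counts as a hit.

From where is this counted? The path has a reactant end of its own, and that starting point carries a 30.1 kcal/mol barrier in electronic energy above the minimum at the reactant end of the path at ωB97M-V/def2-TZVP//B3LYP-D3(BJ)/def2-SVP in the gas phase.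

Next comes the level of theory, with the geometries left untouched. With the saddle point and the minima on both sides kept as optimised at B3LYP-D3(BJ)/def2-SVP, the barrier in electronic energy above the reactant at its lowest located minimum in the gas phase comes to 33.6 kcal/mol at B3LYP-D3(BJ)/def2-SVP, 33.1 kcal/mol at B3LYP-D3(BJ)/6-31G(d), 36.5 kcal/mol at ωB97X-D/6-311+G(d,p) and 30.1 kcal/mol at ωB97M-V/def2-TZVP. Two shifts can be set against the level of the geometry itself. In electronic energy in the gas phase, the change from B3LYP-D3(BJ)/def2-SVP to B3LYP-D3(BJ)/6-31G(d)//B3LYP-D3(BJ)/def2-SVP moves the barrier, counted from the reactant at its lowest located minimum, by 0.5 kcal/mol, which counts as about the same. In electronic energy in the gas phase, the change from B3LYP-D3(BJ)/def2-SVP to ωB97X-D/6-311+G(d,p)//B3LYP-D3(BJ)/def2-SVP raises the barrier, counted from the reactant at its lowest located minimum, by 2.9 kcal/mol.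

The step leads on to the product. The path ends with a -8.9 kcal/mol reaction energy in electronic energy between the minima at the two ends of the path at ωB97M-V/def2-TZVP//B3LYP-D3(BJ)/def2-SVP in the gas phase. The separate molecules show a -8.9 kcal/mol reaction energy in electronic energy between the separate, relaxed molecules of the two sides at ωB97M-V/def2-TZVP//B3LYP-D3(BJ)/def2-SVP in the gas phase. The geometry's own level has a -6.7 kcal/mol reaction energy in electronic energy between the minima at the two ends of the path at B3LYP-D3(BJ)/def2-SVP in the gas phase. The blind forecast of -15.0 kcal/mol for the reaction energy in electronic energy between the separate, relaxed molecules of the two sides at ωB97M-V/def2-TZVP//B3LYP-D3(BJ)/def2-SVP in the gas phase came out 6.1 kcal/mol too low.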